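The step as drawn is `C/[CH:3]=[CH:8]/[CH:9]=[CH:4]\[CH2:1]c1ccccc1>>C[CH2:3]/[CH:8]=[CH:9]\[CH:4]=[CH:1]\c1ccccc1`. On the left, C1 bears the phenyl ring and H1, and C3, at the other end of the diene, bears a methyl group. On the right, the former H1 sits on C3 and the phenyl ring stays on C1, now joined to C4 by a double bond. H1-C1 breaks and H1-C3 forms. C1-C4 rises to a double bond, C9-C8 rises to a double bond, C4-C9 drops to a single bond and C8-C3 drops to a single bond. As drawn, from left to right, this step is a [1,5]-sigmatropic hydrogen shift.

How high should the climb be? From the structures one would expect the benzylic position at C1 to ease it. Radical-like character developing at C1 should spread into the phenyl ring. The diene should also begin to conjugate with that ring on the way up. The methyl group on C3 should be neutral or mildly helpful.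

And which way should the step run? The forecaster reasoned that a saturated carbon would keep diene and ring apart in the reactant. It reasoned that the product would have the diene conjugated with the ring. The forecaster judged that this extra conjugation should carry the step downhill.

Now the climb itself. The setting, unless another is named: electronic energy, ωB97M-V/def2-TZVP//B3LYP-D3(BJ)/def2-SVP, the gas phase, with a barrier measured from the reactant at its lowest located minimum. The calculation gives a 37.1 kcal/mol barrier at ωB97M-V/def2-TZVP//B3LYP-D3(BJ)/def2-SVP in the gas phase, in electronic energy, above the reactant at its lowest located minimum. The blind forecast of 33.0 kcal/mol for the barrier in electronic energy above the reactant at its lowest located minimum at ωB97M-V/def2-TZVP//B3LYP-D3(BJ)/def2-SVP in the gas phase came out 4.1 kcal/mol too low.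

What becomes of that number with another kind of energy? Next comes a 34.2 kcal/mol barrier at ωB97M-V/def2-TZVP//B3LYP-D3(BJ)/def2-SVP in the gas phase, in electronic energy with zero-point energy, above the reactant at its lowest located minimum. The enthalpy of activation is the difference in enthalpy between the saddle point and the reactant, with zero-point and thermal energy counted on both sides. The saddle point then stands at a 33.6 kcal/mol barrier at ωB97M-V/def2-TZVP//B3LYP-D3(BJ)/def2-SVP in the gas phase, in enthalpy, above the reactant at its lowest located minimum. For free energy, the calculation has a 35.8 kcal/mol barrier at ωB97M-V/def2-TZVP//B3LYP-D3(BJ)/def2-SVP in the gas phase, in free energy (harmonic, 1 atm), above the reactant at its lowest located minimum. The low-mode treatment yields a 35.1 kcal/mol barrier at ωB97M-V/def2-TZVP//B3LYP-D3(BJ)/def2-SVP in the gas phase, in free energy (low modes after Grimme, 1 atm), above the reactant at its lowest located minimum. With the standard state changed, the two entries are a 35.8 kcal/mol barrier at ωB97M-V/def2-TZVP//B3LYP-D3(BJ)/def2-SVP in the gas phase, in free energy (harmonic, 1 M), above the reactant at its lowest located minimum and a 35.1 kcal/mol barrier at ωB97M-V/def2-TZVP//B3LYP-D3(BJ)/def2-SVP in the gas phase, in free energy (low modes after Grimme, 1 M), above the reactant at its lowest located minimum.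

What do other levels make of the same geometries? One set of structures, the saddle point and the minima on both sides as optimised at B3LYP-D3(BJ)/def2-SVP, gives a barrier in electronic energy above the reactant at its lowest located minimum in the gas phase of 32.9 kcal/mol at B3LYP-D3(BJ)/def2-SVP, 35.4 kcal/mol at B3LYP/6-31G(d), 36.4 kcal/mol at M06-2X/6-311+G(d,p) and 37.1 kcal/mol at ωB97M-V/def2-TZVP. In the calculation, set against B3LYP-D3(BJ)/def2-SVP, B3LYP/6-31G(d)//B3LYP-D3(BJ)/def2-SVP raises the barrier, counted from the reactant at its lowest located minimum, by 2.5 kcal/mol; both barriers are in electronic energy in the gas phase. Likewise, set against B3LYP-D3(BJ)/def2-SVP, M06-2X/6-311+G(d,p)//B3LYP-D3(BJ)/def2-SVP raises the barrier, counted from the reactant at its lowest located minimum, by 3.5 kcal/mol; both barriers are in electronic energy in the gas phase.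

Does a continuum solvent move the climb? At B3LYP-D3(BJ)/def2-SVP, in electronic energy, a conductor-like polarizable continuum model of toluene in place of the gas phase moves the barrier, counted from the reactant at its lowest located minimum, by 0.1 kcal/mol: the two values count as about the same, and at B3LYP-D3(BJ)/def2-SVP, in electronic energy, the SMD (solvation model based on density) continuum model of toluene in place of the gas phase moves the barrier, counted from the reactant at its lowest located minimum, by 0.1 kcal/mol: the two values count as about the same. For the other solvent, at B3LYP-D3(BJ)/def2-SVP, in electronic energy, a conductor-like polarizable continuum model of acetonitrile in place of the gas phase moves the barrier, counted from the reactant at its lowest located minimum, by 0.1 kcal/mol: the two values count as about the same, and at B3LYP-D3(BJ)/def2-SVP, in electronic energy, the SMD (solvation model based on density) continuum model of acetonitrile in place of the gas phase moves the barrier, counted from the reactant at its lowest located minimum, by 0.2 kcal/mol: the two values count as about the same.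

Where does the step lead? The path ends at a reaction energy of -1.3 kcal/mol at ωB97M-V/def2-TZVP//B3LYP-D3(BJ)/def2-SVP in the gas phase, in electronic energy, between the minima at the two ends of the path. The smaller basis yields a reaction energy of -3.5 kcal/mol at B3LYP-D3(BJ)/def2-SVP in the gas phase, in electronic energy, between the minima at the two ends of the path. The calculation also has a reaction energy of -1.6 kcal/mol at ωB97M-V/def2-TZVP//B3LYP-D3(BJ)/def2-SVP in the gas phase, in electronic energy, between the reactant and the product, each at its lowest located minimum. The blind forecast of -5.0 kcal/mol for the reaction energy in electronic energy between the reactant and the product, each at its lowest located minimum at ωB97M-V/def2-TZVP//B3LYP-D3(BJ)/def2-SVP in the gas phase came out 3.4 kcal/mol too low.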